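`c1cc(/[CH:7]=[CH:5]/COC/[CH:4]=[CH:1]/[CH:9]=[CH2:2])ccn1`

Look first at what hangs on the reacting carbons in the reactant. C7 carries a pyridine ring. C5, its partner in the double bond, carries one end of a short ether link, two methylene groups around an oxygen. The other end of that link sits on C4, which opens the diene chain C4, C1, C9, C2, and C2 is a bare methylene end. With labels, the change reads `c1cc(/[CH:7]=[CH:5]/COC/[CH:4]=[CH:1]/[CH:9]=[CH2:2])ccn1>>c1cc([C@@H:7]2[CH2:2][CH:9]=[CH:1][C@H:4]3COC[C@H:5]32)ccn1`.

As drawn, from left to right, this step is an intramolecular Diels-Alder reaction.

The two bonds that form are C2-C7 and C4-C5. C7-C5, C2-C9 and C1-C4 each drop to a single bond, and C9-C1 rises to a double bond. In the product, the ether link sits in a five-membered ring fused to a six-membered carbon ring. The ring fusion at the saddle point is cis.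

The forecaster reasoned that neither partner carried a strong donor or acceptor and that the pyridine ring helped only slightly. A forecaster would weigh the tether's help in bringing the two ends together against a twisted approach and a diene forced into its less favourable s-cis shape. The forecaster reasoned that trading two pi bonds for two sigma bonds would be strongly downhill and that the product would pay for conjugation lost at the pyridine ring and for its cis-fused rings.

How high is the climb? Unless the sentence names something else, read every energy as electronic energy at ωB97M-V/def2-TZVP on geometries from B3LYP-D3(BJ)/def2-SVP in the gas phase and every barrier as measured from the reactant at its lowest located minimum. The climb comes out as a 25.9 kcal/mol barrier in electronic energy above the reactant at its lowest located minimum at ωB97M-V/def2-TZVP//B3LYP-D3(BJ)/def2-SVP in the gas phase. The blind forecast of 26.0 kcal/mol for the barrier in electronic energy above the reactant at its lowest located minimum at ωB97M-V/def2-TZVP//B3LYP-D3(BJ)/def2-SVP in the gas phase was 0.1 kcal/mol too high, which counts as a hit.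

The same saddle point carries other numbers as well. Zero-point energy brings a 26.8 kcal/mol barrier in electronic energy with zero-point energy above the reactant at its lowest located minimum at ωB97M-V/def2-TZVP//B3LYP-D3(BJ)/def2-SVP in the gas phase. Then comes a 25.5 kcal/mol barrier in enthalpy above the reactant at its lowest located minimum at ωB97M-V/def2-TZVP//B3LYP-D3(BJ)/def2-SVP in the gas phase.

The quantity a rate goes by is the height of the climb once heat and entropy terms at a given temperature are counted in. Here the calculation reaches a 30.3 kcal/mol barrier in free energy (harmonic, 1 atm) above the reactant at its lowest located minimum at ωB97M-V/def2-TZVP//B3LYP-D3(BJ)/def2-SVP in the gas phase. The treatment of the low modes brings a 29.1 kcal/mol barrier in free energy (low modes after Grimme, 1 atm) above the reactant at its lowest located minimum at ωB97M-V/def2-TZVP//B3LYP-D3(BJ)/def2-SVP in the gas phase. Beside it, the other standard state brings a 29.1 kcal/mol barrier in free energy (low modes after Grimme, 1 M) above the reactant at its lowest located minimum at ωB97M-V/def2-TZVP//B3LYP-D3(BJ)/def2-SVP in the gas phase.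

Now the method. On the geometries optimised at B3LYP-D3(BJ)/def2-SVP, the saddle point's and those of the minima on both sides, the barrier in electronic energy above the reactant at its lowest located minimum in the gas phase comes to 21.8 kcal/mol at B3LYP-D3(BJ)/def2-SVP, 29.2 kcal/mol at B3LYP/6-31G(d), 19.5 kcal/mol at PBE0-D3(BJ)/def2-SVP, 25.8 kcal/mol at ωB97X-D/6-311+G(d,p) and 25.9 kcal/mol at ωB97M-V/def2-TZVP.

A solvent model comes last. For acetonitrile, at B3LYP-D3(BJ)/def2-SVP, in electronic energy, the SMD (solvation model based on density) continuum model of acetonitrile in place of the gas phase moves the barrier, counted from the reactant at its lowest located minimum, by 0.2 kcal/mol: the two values count as about the same.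

Where does the step lead? The path shows a -40.6 kcal/mol reaction energy in electronic energy between the minima at the two ends of the path at ωB97M-V/def2-TZVP//B3LYP-D3(BJ)/def2-SVP in the gas phase. The blind forecast of -36.0 kcal/mol for the reaction energy in electronic energy between the reactant and the product, each at its lowest located minimum at ωB97M-V/def2-TZVP//B3LYP-D3(BJ)/def2-SVP in the gas phase was 2.1 kcal/mol too high.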